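Look at `C[N:4]([C:3](N)=O)[CH2:2][OH:5]` with me, and start with what sits where. N4 carries three groups: a methyl group, the methylene carbon C2 and the carbonyl carbon C3. C2 bears the hydroxyl oxygen O5. C3 has its carbonyl oxygen and an amino group besides N4. What comes out of the step? You get `C[N:4]=[CH2:2]` and `N[C:3](=O)[OH:5]`. Compare the two sides bond by bond. C3-O5 forms, N4-C3 breaks and C2-O5 breaks. C2-N4, drawn single in the reactant, rises to a double bond. So the hydroxyl group leaves C2 for C3 and keeps its hydrogen, and the molecule falls into two fragments.

Which atoms have to meet at the saddle point? C2, O5, C3 and N4, and there the reacting atoms form a ring of four atoms.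

Now you need energies, and an energy always belongs to some level. A word on conventions: the level is B3LYP-D3(BJ)/def2-SVP in the gas phase and the energies are given in electronic energy, unless something else is named; a barrier is counted from the minimum at the reactant end of the path. The saddle point and the minima on both sides of it were optimised at this level, and every other level named below is a single point on those structures. Two questions are open. How high is the barrier of this step? And by how much does the number differ when another level is put on the same structures?

The barriers come next: with the saddle point and the minima on both sides kept as optimised at B3LYP-D3(BJ)/def2-SVP, the barrier in electronic energy above the minimum at the reactant end of the path in the gas phase comes to 70.3 kcal/mol at B3LYP-D3(BJ)/def2-SVP, 70.2 kcal/mol at B3LYP/def2-SVP, 74.7 kcal/mol at M06-2X/def2-TZVP and 71.1 kcal/mol at ωB97M-V/def2-TZVP.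

What about the two ends of the path? At the geometry's own level you find a reaction energy in electronic energy between the minima at the two ends of the path at B3LYP-D3(BJ)/def2-SVP in the gas phase that comes to 8.4 kcal/mol. Next in the list is a reaction energy in electronic energy between the minima at the two ends of the path at B3LYP/def2-SVP//B3LYP-D3(BJ)/def2-SVP in the gas phase that comes to 6.7 kcal/mol. Then you have a reaction energy in electronic energy between the minima at the two ends of the path at M06-2X/def2-TZVP//B3LYP-D3(BJ)/def2-SVP in the gas phase that comes to 10.7 kcal/mol. The fourth value is a reaction energy in electronic energy between the minima at the two ends of the path at ωB97M-V/def2-TZVP//B3LYP-D3(BJ)/def2-SVP in the gas phase that comes to 9.6 kcal/mol.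

Now set each barrier against that of the geometry's own level, in the same order of levels. To begin, going from B3LYP-D3(BJ)/def2-SVP to B3LYP/def2-SVP//B3LYP-D3(BJ)/def2-SVP, in electronic energy in the gas phase, moves the barrier, counted from the minimum at the reactant end of the path, by 0.1 kcal/mol, which counts as about the same. Next, going from B3LYP-D3(BJ)/def2-SVP to M06-2X/def2-TZVP//B3LYP-D3(BJ)/def2-SVP, in electronic energy in the gas phase, raises the barrier, counted from the minimum at the reactant end of the path, by 4.4 kcal/mol. Finally, going from B3LYP-D3(BJ)/def2-SVP to ωB97M-V/def2-TZVP//B3LYP-D3(BJ)/def2-SVP, in electronic energy in the gas phase, moves the barrier, counted from the minimum at the reactant end of the path, by 0.8 kcal/mol, which counts as about the same.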